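On seeing `C/[N+:1]([CH2-:8])=[CH:7]/C.C[C:5](C)=[CH:6]OC(F)(F)F>>C[N:1]1[CH2:8][C@@H:6](OC(F)(F)F)[C:5](C)(C)[C@H:7]1C`, the forecaster thought of a nonstabilized ylide, a dipole with a high-lying filled orbital. The step drawn here, read from left to right, is a 1,3-dipolar cycloaddition of an azomethine ylide to an alkene. Partner A is `[CH2-:8]/[N+:1](C)=[CH:7]\C`, which bears N1, C7 and C8, and partner B is `C[C:5](C)=[CH:6]OC(F)(F)F`, which bears C5 and C6.

Read the drawing atom by atom. In partner A the positive nitrogen N1 carries a methyl group and stands between C8, a bare methylene end with the negative charge, and C7, which bears one methyl group and one hydrogen. In partner B the double bond runs from C5, with its two methyl groups, to C6, with its trifluoromethoxy group on oxygen. Two bonds form, C7-C5 and C8-C6, and they close a five-membered ring through N1. On the product side C5-C6 drops to a single bond, and C7-N1 drops to a single bond as well. C5 ends up with four carbon neighbours, and C6 keeps its trifluoromethoxy group.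

The forecaster judged partner A to be strongly electron-rich. It reasoned that the oxygen on partner B also donated into the double bond. That donation should be tempered by the trifluoromethyl group on the oxygen. The forecaster thought the two partners poorly matched, so the barrier should sit above that of an ylide meeting an electron-poor alkene. It reasoned that the intrinsic reactivity of the ylide would still keep the barrier in check.

The forecaster then turned to the two new bonds. It pictured the unhindered methylene end C8 as the most nucleophilic site, reaching for C6, the carbon made electrophilic by its oxygen. C8-C6 should therefore form ahead of its partner bond. The forecaster reasoned that C7-C5 would trail and stay considerably longer because it joined two substituted carbons. The forecaster concluded that the transition state should come early because the ylide was so reactive and the bonds were still long.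

Now the calculation. The saddle point in question is the exo one, with five reacting atoms in its ring. How far apart are the carbons that have to join? The optimised structure has C7-C5 measuring 2.44 Å at the transition state. The forecast of 2.50 Å for C7-C5 proved 0.06 Å too long, which counts as a hit. The other pair of carbons stands with C8-C6 measuring 2.43 Å. The forecast of 2.20 Å for C8-C6 proved 0.23 Å too short. For scale, the ring comes with C7-C5 measuring 1.57 Å at the product end of the path and C8-C6 measuring 1.52 Å.

Distances are one way of looking at a forming bond, and electron sharing is another. By bond order is meant the Wiberg bond order in the IAO basis, by charge the IAO charge, at B3LYP-D3(BJ)/def2-SVP. The two new contacts stand at a bond order of 0.27 for C7-C5 at the transition state and a bond order of 0.28 for C8-C6. The bonds already in place show a bond order of 1.56 for C5-C6, a bond order of 1.29 for C7-N1 and a bond order of 1.33 for C8-N1. How far has the ring closure come at this point? On average the two forming bonds stand at 27% of their change in bond order, with a synchronicity of 1.00 at the transition state. C7-C5 and C8-C6 are about equally far along at the transition state, and along the path C7-C5 and C8-C6 change together. The path has a single stage. As for the position of the saddle point along the path, the blind forecast that the transition state would be early holds: this is an early transition state.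

Charge also crosses between the two molecules on the way up. Partner A has given up 0.17 e of charge at the transition state, and partner B has taken up 0.17 e of charge at the transition state.

That leaves the energies, the part a chemist planning this reaction turns to next. For these, unless the sentence names something else, read every energy as free energy (low modes after Grimme, 1 atm) at M06-2X/def2-TZVP on geometries from B3LYP-D3(BJ)/def2-SVP in the gas phase and every barrier as measured from the complex of the two partners. Getting each molecule into its saddle-point shape has a price. The electronic distortion energy of partner A at B3LYP-D3(BJ)/def2-SVP in the gas phase, 9.1 kcal/mol, and that of partner B, 10.0 kcal/mol, are about the same. Set against that stands an electronic interaction energy of -18.0 kcal/mol between the two distorted partners at the transition state at B3LYP-D3(BJ)/def2-SVP in the gas phase. Over the whole step the calculation arrives at a reaction energy that comes to -50.9 kcal/mol between the minima at the two ends of the path, in free energy (low modes after Grimme, 1 atm) at M06-2X/def2-TZVP//B3LYP-D3(BJ)/def2-SVP in the gas phase.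

How high is the climb itself? With the saddle point and the minima on both sides kept as optimised at B3LYP-D3(BJ)/def2-SVP, the barrier in free energy (low modes after Grimme, 1 atm) above the complex of the two partners in the gas phase comes to 11.5 kcal/mol at B3LYP-D3(BJ)/def2-SVP, 10.4 kcal/mol at PBE0-D3(BJ)/def2-SVP, 13.0 kcal/mol at ωB97X-D/def2-SVP, 15.5 kcal/mol at ωB97X-D/def2-TZVP and 13.6 kcal/mol at M06-2X/def2-TZVP. On the height of that last figure, the blind forecast of 17.0 kcal/mol for the barrier in free energy (low modes after Grimme, 1 atm) above the complex of the two partners at M06-2X/def2-TZVP//B3LYP-D3(BJ)/def2-SVP in the gas phase proved 3.4 kcal/mol too high.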